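`[CH:1]#[N+:3][O-:5].COC[CH:6]=[CH2:2]>>COC[C@H:6]1[O:5][N:3]=[CH:1][CH2:2]1`

`[CH:1]#[N+:3][O-:5].CS[CH:6]=[CH2:2]>>CS[C@H:6]1[O:5][N:3]=[CH:1][CH2:2]1`

The two reactions shown share their class: either one, taken from left to right as drawn, is a 1,3-dipolar cycloaddition of a nitrile oxide to an alkene.

The single change between the two structures is the group on C6: the methoxymethyl member joins its group to C6 through a carbon atom, the methylthio member through sulfur. On the left-hand side of each reaction stand two molecules: the same nitrile oxide, with C1, N3 and O5 in a chain, and an alkene with a methylene end at C2 and the group at C6. On the right-hand side stands one molecule with a ring of five atoms: C6, O5, N3, C1 and C2. In both members the right-hand side has two bonds that the left-hand side lacks, C1-C2 and O5-C6. C1-N3 is triple on the left and double on the right, and C2-C6 drops to a single bond. The formal charges on N3 and O5 are gone. On each side the group stands directly on an atom whose bonds change: C6 is an alkene carbon on the left, and on the right the ring carbon bonded to O5.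

Either member's reaction energy is a difference between the separate, relaxed molecules of the two sides: right-hand side less left-hand side; only the level changes; the reaction energies stay electronic and in the gas phase; a difference of 1.0 kcal/mol or less is too close to call; above that, the lower reaction energy is the more negative or less positive one; the four numbers rest on the structures optimised at B3LYP-D3(BJ)/def2-SVP.

For the reaction energy at M06-2X/def2-TZVP the calculation returns -48.7 kcal/mol for the methoxymethyl member and -47.6 kcal/mol for the methylthio member; the methoxymethyl member's reaction energy is the lower of the two, by 1.1 kcal/mol.

At ωB97M-V/def2-TZVP the reaction energy of the methoxymethyl member is -51.3 kcal/mol and that of the methylthio member -50.5 kcal/mol; neither is named as the lower, since 0.8 kcal/mol is too close to call.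

On paper, the methylthio member's reaction forwards and the methoxymethyl member's backwards add up to an exchange, whose energy is the methylthio member's reaction energy less the methoxymethyl member's.

From M06-2X/def2-TZVP to ωB97M-V/def2-TZVP, -2.6 kcal/mol is the shift of the methoxymethyl member's reaction energy and -2.9 kcal/mol that of the methylthio member's; the difference between the two changes by 0.3 kcal/mol, from +1.1 kcal/mol to +0.8 kcal/mol.

The count for this class covers 865 pairs built from 961 reactions: the median sizes are 4.3 kcal/mol for the shift of a reaction energy and 0.3 kcal/mol for the change of a difference; in eight pairs out of ten the change stays at 0.7 kcal/mol or less; a lower member can be named at M06-2X/def2-TZVP in 595 pairs: at ωB97M-V/def2-TZVP the same member is lower in 561, the other in none, and the call is too close in 34; this pair is part of that count.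

If the pair is a new one of this class, take the difference as it stands at M06-2X/def2-TZVP and use that value at ωB97M-V/def2-TZVP: eight pairs out of ten stay within 0.7 kcal/mol; of the 595 ranked pairs the ranking survives in 561; one reaction energy alone shifts by 4.3 kcal/mol in the median, at least double the 0.3 kcal/mol of a difference; the counts compare one setting with the other and give no verdict on either level.

For this pair the rule is off by 0.3 kcal/mol, a miss within the 0.7 kcal/mol that covers eight pairs in ten; the ranking that can be given at M06-2X/def2-TZVP, with the methoxymethyl member lower, is too close to call at ωB97M-V/def2-TZVP.

How often such an estimate holds was counted on some computed cases of the class; for further cases it may hold less often.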